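I begin with what the drawings show. One reactant is `[H]/N=[CH:6]/[NH2:7]`. Its carbon C6 carries an imine nitrogen by a double bond, an amino nitrogen N7 by a single bond, and one hydrogen. The other reactant is `N[CH:8]=[CH2:3]`. Here C8 carries an amino group and one hydrogen, and C3 is a plain methylene end, joined to C8 by a double bond. The product is one molecule, `[H]/N=[CH:6]/[C@@H:8](N)[CH2:3][NH2:7]`.

I set the two sides next to each other and list the changes. C6-C8 forms. N7-C3 forms. N7-C6 breaks. C8-C3 drops to a single bond. The imine on C6 is drawn the same on both sides, and so is the amino group on C8. The four reacting atoms C6, N7, C3 and C8 make a ring of four at the transition state. I commit to that picture: the alkene unit goes in between C6 and N7.

What would one expect from the structures alone? A forecaster who saw no number reasoned that the polarity of the two partners would suit this connectivity badly. It thought that the two nucleophilic ends would have to be joined to each other, so that the usual interplay of the partners could not help. It expected the small ring to force awkward angles on the changing bonds. It also expected both partners to give up part of their conjugation, and so it guessed a demanding barrier. On geometry, the forecaster reasoned that the amino nitrogen would have to pull away from its carbon considerably to reach the methylene end. It expected the new carbon-carbon bond to be long at that point, since its carbon would first have to give up the double bond. It therefore expected the breaking bond to be further along than the forming carbon-carbon bond.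

Now the saddle point itself. How long are the three bonds there? The calculation gives lengths of 2.04 Å for C6-C8 and 1.82 Å for N7-C3 and 1.51 Å for N7-C6 at the transition state. On the new carbon-carbon bond: the forecast of 2.10 Å for C6-C8 is 0.06 Å longer than the calculated value and counts as a hit. On the breaking bond: the forecast of 1.90 Å for N7-C6 is 0.39 Å longer than the calculated value.

Lengths alone do not tell me each bond's share of its change. I need bond orders, and a word on what they are: the bond orders are of Wiberg's kind, in the IAO basis and the charges are IAO charges, at B3LYP-D3(BJ)/def2-SVP on the data set's geometries. The calculation gives a bond order of 0.42 for C6-C8 at the transition state and a bond order of 0.89 for N7-C6. On how far each has come: C6-C8 stands at 43% of its change in bond order, and N7-C6 stands at 26% of its change in bond order. On these two bonds side by side: the blind forecast that N7-C6 would be further along than C6-C8 at the transition state does not hold: at the transition state, N7-C6 is less advanced than C6-C8.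

And the nitrogen's new bond? N7-C3 stands at 56% of its change in bond order at the transition state. For the two bonds at N7, at the transition state, N7-C6 is less advanced than N7-C3. The alkene bond shows a bond order of 1.22 for C8-C3 at the transition state. Where does the whole picture sit between the two sides? On average the three forming and breaking bonds stand at 42% of their change in bond order, and the saddle point is central.

Only now do I ask how high the barrier is. The convention comes beforehand: barriers are counted from the separate reactants, each as the data set optimised it on its own; unless something else is named they are given in electronic energy, in the gas phase, at B3LYP-D3/TZVP. Bond orders and charges are ours, at B3LYP-D3(BJ)/def2-SVP on the geometries of the RGD1 data set; the energies are that set's own, at B3LYP-D3/TZVP; the set assigned the saddle point to this reaction with a trained classifier, and it reports no path followed from it at a DFT level. For the forward direction the calculation gives a barrier of 67.8 kcal/mol in electronic energy at B3LYP-D3/TZVP in the gas phase (above the separate reactants, each as the data set optimised it on its own). On the height: the blind forecast of 47.0 kcal/mol for the barrier in electronic energy at B3LYP-D3/TZVP in the gas phase (above the separate reactants, each as the data set optimised it on its own) lies 20.8 kcal/mol under the calculated value.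

How do the two sides compare? The calculation gives a -6.8 kcal/mol reaction energy in electronic energy at B3LYP-D3/TZVP in the gas phase (between the molecules of the two sides, each as the data set optimised it on its own). For the way back it gives a 74.6 kcal/mol reverse barrier in electronic energy at B3LYP-D3/TZVP in the gas phase (above the product as the data set optimised it on its own).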